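The reacting atoms of this case can be placed from the drawing alone. In `CC(=O)[C:7]#[N+:3][O-:6]` the carbon C7 carries an acetyl group and is joined to N3, which carries O6. In `CN(c1ccccc1)[C:8]#[N:4]` the carbon C8 is joined to N4 and carries a nitrogen bearing a methyl group and a phenyl group. The step as drawn is `CC(=O)[C:7]#[N+:3][O-:6].CN(c1ccccc1)[C:8]#[N:4]>>CC(=O)[c:7]1[n:3][o:6][c:8](N(C)c2ccccc2)[n:4]1`. The step drawn here, read from left to right, is a 1,3-dipolar cycloaddition of a nitrile oxide to a cyano group. Two bonds form, C7-N4 and O6-C8, and the ring drawn in the product holds C7, N3, O6, C8 and N4. The acetyl group stands on C7 of that ring, and the nitrogen with its methyl and phenyl groups stands on C8.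

The saddle point, at which the reacting atoms form a ring of five atoms, and the minima on both sides were optimised at B3LYP-D3(BJ)/def2-SVP; every other level here is a single point on those geometries. What does each of those levels do to the barrier, and how high is the barrier at each? Unless something else is named, barriers are counted from the separated molecules and given in electronic energy, in the gas phase, at B3LYP-D3(BJ)/def2-SVP.

The first level to consider shares its basis set with the geometry's own: set against B3LYP-D3(BJ)/def2-SVP, B3LYP/def2-SVP//B3LYP-D3(BJ)/def2-SVP raises the barrier, counted from the separated molecules, by 5.5 kcal/mol; both barriers are in electronic energy in the gas phase. Next stand three levels that share one functional and differ in basis set. For the first of these, set against B3LYP-D3(BJ)/def2-SVP, M06-2X/6-31G(d)//B3LYP-D3(BJ)/def2-SVP raises the barrier, counted from the separated molecules, by 3.8 kcal/mol; both barriers are in electronic energy in the gas phase. For the second, set against B3LYP-D3(BJ)/def2-SVP, M06-2X/6-311+G(d,p)//B3LYP-D3(BJ)/def2-SVP raises the barrier, counted from the separated molecules, by 5.5 kcal/mol; both barriers are in electronic energy in the gas phase. For the third, set against B3LYP-D3(BJ)/def2-SVP, M06-2X/def2-TZVP//B3LYP-D3(BJ)/def2-SVP raises the barrier, counted from the separated molecules, by 7.3 kcal/mol; both barriers are in electronic energy in the gas phase. The remaining level pairs that last basis set with another functional: set against B3LYP-D3(BJ)/def2-SVP, ωB97X-D/def2-TZVP//B3LYP-D3(BJ)/def2-SVP raises the barrier, counted from the separated molecules, by 7.5 kcal/mol; both barriers are in electronic energy in the gas phase.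

Now the barriers themselves, in the same order. The calculation starts from a barrier that comes to 6.6 kcal/mol in electronic energy above the separated molecules at B3LYP-D3(BJ)/def2-SVP in the gas phase. The level sharing its basis set yields a barrier that comes to 12.1 kcal/mol in electronic energy above the separated molecules at B3LYP/def2-SVP//B3LYP-D3(BJ)/def2-SVP in the gas phase. The series with one functional opens with a barrier that comes to 10.4 kcal/mol in electronic energy above the separated molecules at M06-2X/6-31G(d)//B3LYP-D3(BJ)/def2-SVP in the gas phase. Its second member yields a barrier that comes to 12.1 kcal/mol in electronic energy above the separated molecules at M06-2X/6-311+G(d,p)//B3LYP-D3(BJ)/def2-SVP in the gas phase. Its third member yields a barrier that comes to 13.9 kcal/mol in electronic energy above the separated molecules at M06-2X/def2-TZVP//B3LYP-D3(BJ)/def2-SVP in the gas phase. The series ends with a barrier that comes to 14.1 kcal/mol in electronic energy above the separated molecules at ωB97X-D/def2-TZVP//B3LYP-D3(BJ)/def2-SVP in the gas phase.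

How do the two ends of the step stand at these levels? The geometry's own level gives a reaction energy that comes to -59.8 kcal/mol in electronic energy between the separate, relaxed molecules of the two sides at B3LYP-D3(BJ)/def2-SVP in the gas phase. The next entry is a reaction energy that comes to -54.6 kcal/mol in electronic energy between the separate, relaxed molecules of the two sides at B3LYP/def2-SVP//B3LYP-D3(BJ)/def2-SVP in the gas phase. The three levels with one functional give, in turn, a reaction energy that comes to -68.5 kcal/mol in electronic energy between the separate, relaxed molecules of the two sides at M06-2X/6-31G(d)//B3LYP-D3(BJ)/def2-SVP in the gas phase, then a reaction energy that comes to -62.5 kcal/mol in electronic energy between the separate, relaxed molecules of the two sides at M06-2X/6-311+G(d,p)//B3LYP-D3(BJ)/def2-SVP in the gas phase, and then a reaction energy that comes to -61.2 kcal/mol in electronic energy between the separate, relaxed molecules of the two sides at M06-2X/def2-TZVP//B3LYP-D3(BJ)/def2-SVP in the gas phase. The remaining level gives a reaction energy that comes to -60.4 kcal/mol in electronic energy between the separate, relaxed molecules of the two sides at ωB97X-D/def2-TZVP//B3LYP-D3(BJ)/def2-SVP in the gas phase.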